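How far apart do two calculations put the barrier of this step, and what should I allow for on the next step of its kind?

Let us begin with what sits at the reacting atoms in the reaction as drawn, `N#C[C:1]#[N+:3][O-:6].O=C1CCC[CH:5]=[C:8]1Cl>>N#C[C:1]1=[N:3][O:6][C@:8]2(Cl)C(=O)CCC[C@H:5]12`. As drawn, from left to right, this step is a 1,3-dipolar cycloaddition of a nitrile oxide to an alkene.

The nitrile oxide is `N#C[C:1]#[N+:3][O-:6]`. Its carbon, C1, bears a cyano group and is triply bonded to N3, and N3 bears O6. As drawn, N3 carries a positive formal charge and O6 a negative one. The alkene is `O=C1CCC[CH:5]=[C:8]1Cl`, a six-membered ring ketone with its carbon-carbon double bond between C5 and C8. C8 bears the chlorine and is bonded directly to the carbonyl carbon. C5 bears one hydrogen and is joined to a ring methylene.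

Now take the changes one at a time. Two bonds form: C1-C5 joins the nitrile oxide carbon to the hydrogen-bearing alkene carbon, and O6-C8 joins the oxygen to the chlorine-bearing carbon. C1-N3 drops to a double bond, and C5-C8 drops to a single bond. At the saddle point, the reacting atoms C1, N3, O6, C8 and C5 form a ring of five atoms.

The product is `N#C[C:1]1=[N:3][O:6][C@:8]2(Cl)C(=O)CCC[C@H:5]12`. What is new in it is a five-membered ring that shares C5 and C8 with the six-membered ring. C8 now bears O6 beside its chlorine, C5 now bears C1 beside its hydrogen, and N3 and O6 carry no formal charge.

Gas phase, electronic energies, barriers from the separated molecules; the geometries come from B3LYP-D3(BJ)/def2-SVP.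

This step's barrier reads 9.0 kcal/mol at B3LYP-D3(BJ)/def2-SVP and 13.2 kcal/mol at ωB97M-V/def2-TZVP, a move by +4.2 kcal/mol. Among the 1,453 steps of its class computed alike the median move is +4.9 kcal/mol; between +3.8 kcal/mol and +5.7 kcal/mol lie eight of ten: this step lies inside that span. In eight of ten or more of these steps the class's median, added to the barrier at B3LYP-D3(BJ)/def2-SVP, gave the barrier at ωB97M-V/def2-TZVP to within 1.1 kcal/mol: on a next step of the class computed alike allow for that much. For this step the sum is 13.9 kcal/mol and the barrier at ωB97M-V/def2-TZVP 13.2 kcal/mol: 0.7 kcal/mol apart, within the allowance.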